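Notes to self on this rearrangement, starting from what the drawing shows. The reactant is `C=C(N)C(C)(O)C(O)C=O`, with labels `C=[C:2](N)[C:9](C)(C(O)[CH:8]=[O:6])[OH:7]`. C9 is a carbinol carbon carrying four things: a methyl group, the hydroxyl oxygen O7 with its hydrogen H7, the alkenyl carbon C2, and the carbon that bears the other hydroxyl group. C2 itself carries an amino group and a terminal methylene through a double bond. The hydroxyl-bearing carbon links C9 to C8, which is the aldehyde carbon, doubly bonded to O6. The product is `C=C(N)C(O)C(O)C(C)=O`.

The bookkeeping is four bonds plus two carbonyl adjustments. C9-C2 breaks and C8-C2 forms, so the aminoalkenyl group moves from one carbon to another. O7-H7 breaks and O6-H7 forms, so the hydrogen crosses between the two oxygens. C9-O7 rises to a double bond, and C8-O6 drops to a single bond. The reacting atoms C2, C9, O7, H7, O6 and C8 make up a ring of six atoms at the transition state.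

Now what one would anticipate from the structures alone. The forecaster reasoned that the aminoalkenyl group would bridge well between the two carbons as it migrates. It thought that O6 could accept the hydrogen only once C8 had begun to pyramidalize. The forecaster pictured the hydrogen relay as geometrically awkward, so that it should trail the carbon shift. The forecaster expected O7-H7 to stretch before O6-H7 closes, with a single transition state but two distinguishable stages, the hydrogen relay being expected as the second. The forecaster argued that an uncatalysed shift of this kind would cost a lot of energy, and it thought that the good migrating group should take something off that cost. The forecaster judged that the transition state would lie midway along the carbon migration.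

Conventions, so I can read the numbers later: what follows is electronic energy at B3LYP-D3(BJ)/def2-SVP in the gas phase wherever nothing else is named, with each barrier counted from the minimum at the reactant end of the path. Also, by bond order is meant the Wiberg bond order in the IAO basis.

Walking the path from the reactant end, the thing to look at is where C2 stands relative to its old and new carbon partners, and where H7 stands between the oxygens. The calculation gives this starting picture: 2% into the stretch of the path in which the bonds change, the electronic energy at B3LYP-D3(BJ)/def2-SVP in the gas phase stands at 17.6 kcal/mol above the minimum at the reactant end of the path; C8-C2 is 2.40 Å long (bond order 0.04), O6-H7 is 1.74 Å long (0.09), C9-C2 is 1.65 Å long (0.89), O7-H7 is 0.98 Å long (0.77).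

Next stop is the top of the path, same four bonds, same questions. Where is the top? According to the calculation, the transition state comes at 52% of the stretch of the path in which the bonds change. At that place, 52% into the stretch of the path in which the bonds change, the electronic energy at B3LYP-D3(BJ)/def2-SVP in the gas phase stands at 55.4 kcal/mol above the minimum at the reactant end of the path; C8-C2 is 1.98 Å long (bond order 0.47), O6-H7 is 1.41 Å long (0.28), C9-C2 is 2.12 Å long (0.37), O7-H7 is 1.08 Å long (0.58).

On the position of the transition state: the blind forecast that the transition state would be central holds: judged by how far the bond changes have come, the transition state is central.

How do the two bonds to H7 compare up there? The calculation finds that at the transition state, O7-H7 and O6-H7 are about equally far along. For their midpoints, O7-H7 reaches half of its change at 59% of the stretch of the path in which the bonds change, and O6-H7 reaches half of its change at 59% of that stretch. On the sequence of the two bonds to H7: the blind forecast that O7-H7 would change before O6-H7 along the path does not hold: along the path O6-H7 and O7-H7 change together. On the shape of the path: the forecast that the path would run in two stages does not hold: the path runs in one stage.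

Last question, how high is the climb? The calculation gives a barrier of 55.4 kcal/mol in electronic energy above the minimum at the reactant end of the path at B3LYP-D3(BJ)/def2-SVP in the gas phase. With the energy redone on the same geometry, it gives a barrier of 60.3 kcal/mol in electronic energy above the minimum at the reactant end of the path at ωB97M-V/def2-TZVP//B3LYP-D3(BJ)/def2-SVP in the gas phase. On the height: the blind forecast of 39.0 kcal/mol for the barrier in electronic energy above the minimum at the reactant end of the path at B3LYP-D3(BJ)/def2-SVP in the gas phase came out 16.4 kcal/mol too low.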